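Student: What does this ring do in the step below, and how high is its barrier?

Tutor: Start with the groups on the drawing, `C[c:9]1[c:1](O)[n:4]o[c:3]1N>>C[C:9]1=[C:1](O)[N:4]2O[C:3]21N`: C9 bears a methyl group, C1 a hydroxyl group and C3 an amino group. What changes in this step is this: a carbon-nitrogen bond forms, an aromatic carbon-carbon bond becomes a double bond, an aromatic carbon-carbon bond becomes a single bond, an aromatic carbon-nitrogen bond becomes a single bond, an aromatic carbon-oxygen bond becomes a single bond and an aromatic nitrogen-oxygen bond becomes a single bond; the class of this step holds steps that start from one molecule, taken from two public data sets and computed anew, that share one pattern of such changes with it. For the class it counts which bonds change and which of them share an atom, nothing else in the molecule; no member has more than 10 non-hydrogen atoms.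

The reactant is a neutral isoxazole, a five-membered aromatic ring that runs C3, C9, C1, N4 and then the ring oxygen, which closes back onto C3. N4 and C3 are both bonded to that oxygen and not to each other. N4 carries no hydrogen. The new bond joins these two atoms: C3-N4 forms across the ring. C3-C9 drops to a single bond, and C1-N4 drops to a single bond as well. C1-C9 rises to a double bond. The product is a neutral molecule of two fused rings that share the new C3-N4 bond: a three-membered ring of C3, N4 and the oxygen, and a four-membered ring of C3, N4, C1 and C9, with the carbon-carbon double bond in the four-membered ring. C3 now bears four single bonds, to the amino nitrogen, the oxygen, C9 and N4. N4 bears three, to the oxygen, C1 and C3.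

One level throughout, B3LYP-D3(BJ)/def2-SVP, geometries and harmonic frequencies included; 298.15 K, an ideal gas at 1 atm; in this class one molecule passes through the saddle point; each barrier is taken from the minimum at the reactant end of the path. A free energy of activation holds more than the electronic barrier: the changes in zero-point energy and thermal enthalpy, and the entropy change times minus the temperature. A correction of -1.9 kcal/mol leads from this step's barrier of 75.9 kcal/mol in electronic energy to 74.0 kcal/mol in free energy. 32 steps of the class are counted: their median correction is -3.5 kcal/mol, and four of five run from -4.0 kcal/mol to -2.4 kcal/mol; this step's correction lies over that range. The rule to carry over: electronic barrier less 3.5 kcal/mol gives the barrier in free energy, within 1.1 kcal/mol for at least four in five counted steps. Tried on this step: 75.9 kcal/mol with 3.5 kcal/mol taken off comes to 72.4 kcal/mol; the calculation gives 74.0 kcal/mol: 1.6 kcal/mol off, outside the margin.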